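In `O=C/[CH:4]=[CH:5]/[CH2:9][N:2]=[N+:6]=[N-:3]>>O=C[C@H:4]([N:3]=[N+:6]=[N-:2])[CH:5]=[CH2:9]`, which bonds have to be made and broken, and how high is the barrier for that change?

The bond to be made is N3-C4, and the bond to be broken is N2-C9. The step drawn here, read from left to right, is a [3,3]-sigmatropic shift of an allylic azide (Winstein rearrangement).

Let us read the reactant along its chain. The aldehyde carbon carries no label; it is bonded to C4, and its carbonyl group is drawn unchanged on both sides of the arrow. C4 and C5 are joined by a double bond, drawn trans, and each of them bears one hydrogen. C9 is a methylene carbon with two hydrogens, and it holds the azide group through N2. Inside that group the nitrogens run N2, N6, N3: N2 stands on carbon, N6 is the central atom with the positive formal charge, and N3 is the terminal atom with the negative formal charge. The six atoms C4, C5, C9, N2, N6 and N3 are thus linked in a row, with C4 and N3 at its two ends.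

In the product, N3-C4 is the new bond. C4 now bears one hydrogen, the aldehyde group, C5 and the azide group through N3, and it is drawn as a stereocentre. C9-C5 rises to a double bond and C5-C4 drops to a single bond, which makes C9 a methylene end. N2 is now the terminal nitrogen, with the negative formal charge, and N6 keeps the positive one. The azide group is drawn with two double bonds on both sides of the arrow.

Electronic energies in the gas phase, barriers from the reactant at its lowest located minimum; both levels on geometries from B3LYP-D3(BJ)/def2-SVP. This step's barrier is 28.0 kcal/mol at B3LYP-D3(BJ)/def2-SVP and 30.6 kcal/mol at ωB97M-V/def2-TZVP: it moves by +2.6 kcal/mol. Over 54 steps of the class, computed alike, that change has a median of +2.5 kcal/mol; its middle eight tenths run from +2.2 kcal/mol to +3.3 kcal/mol: this step lies inside that span. In eight of ten or more of these steps the class's median, added to the barrier at B3LYP-D3(BJ)/def2-SVP, gave the barrier at ωB97M-V/def2-TZVP to within 0.8 kcal/mol: on a next step of the class computed alike allow for that much. For this step the sum is 30.5 kcal/mol and the barrier at ωB97M-V/def2-TZVP 30.6 kcal/mol: 0.1 kcal/mol apart, within the allowance; taken as it is, the barrier at B3LYP-D3(BJ)/def2-SVP misses that at ωB97M-V/def2-TZVP by 2.6 kcal/mol; this step is itself among the 54 steps counted.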